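Here is the drawing: `c1(S)n[n:8][c:2]([n:5]1[CH2:1]COC)-[c:7]1[c:3]([NH:9]C2CC2)c2c(c(C(F)(F)F)ccc2)n[cH:4]1`. I start at the methoxy end. The oxygen leads into a two-carbon chain, and the second carbon of that chain, carrying H1, sits on N5 of a triazole ring. Going round that ring from N5, I pass a carbon with a thiol group, then an unlabelled nitrogen, then N8, and finally C2, which closes the ring back to N5. A neural network potential named OrbMol v2 supplied both energies and geometries. From C2 the single bond runs out to C7 of a quinoline. On one side of C7 lies C3, which carries a cyclopropylamino group with H9 on its nitrogen. On the other side lies C4, with H4, bonded to the ring nitrogen of the quinoline. The trifluoromethyl group sits out on the benzo ring, on the carbon next to the fusion carbon that holds that ring nitrogen.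

Next to the axis, C3 bears a nitrogen substituent, C4 bears a hydrogen, N5 bears a methylene carbon and N8 is bare. No bond forms or breaks: this is the passage of two linked aromatic rings through one plane.

The drawing leaves some questions open. Which neighbours meet during the passage? How far does the twist travel? How tight do the contacts get? How high does the barrier lie, and where does the end sit against the start?

At the transition state N5 faces C4 and N8 faces C3. The twist of one ring against the other moves from about 35° through 6° at the transition state to about 45°. At the saddle point, where N5 meets C4, H1···H4 is down to 1.84 Å. Where N8 passes C3, the nearest approach is N8···H9 at 1.77 Å. C2-C7 is 1.47 Å at all three points. At the saddle point the angle N8-C2-C7 comes to 123°; it is 125° in the first minimum and 126° in the second minimum. The dihedral angle N5-C2-C7-C3 is 171° at the transition state.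

The potential aims to copy ωB97M-V in def2-TZVPD. Now for the energies along this path.

Barriers start from the starting minimum, as gas-phase electronic energy, unless noted. The passage crosses a saddle point 3.0 kcal/mol above the start in electronic energy, and the thermal correction gives 3.5 kcal/mol as the free energy of activation at 298 K (low modes treated after Grimme).

The barrier is that of one starting conformer. End minus start is 0.8 kcal/mol in electronic energy, too little to call one the lower. In free energy at 298 K the end lies at -0.5 kcal/mol against the start.

Only this passage was computed, not the one that brings N5 past C3.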